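In `C/[C:3]([N:8]=[N+:2]=[N-:4])=[N:1]\c1ccc(Cl)cc1>>C[c:3]1[n:8][n:2][n:4][n:1]1-c1ccc(Cl)cc1` the one bond to be made is N1-N4, and no bond has to be broken outright. As drawn, from left to right, this step is an azide-tetrazole ring closure. In the reactant, C3 carries a methyl group, an azide group through N8, and a double bond to N1, and N1 bears a para-chlorophenyl group. The azide group runs from N8 through N2, which has a formal positive charge, to the terminal N4, which has a formal negative charge. The product is a tetrazole: a five-membered ring of one carbon and four nitrogens, drawn with no formal charge anywhere. The new bond N1-N4 closes that ring by joining the terminal nitrogen of the azide group to the nitrogen that holds the aryl group. N1-C3 drops to a single bond. C3-N8, a single bond in the reactant, gains double-bond character, and N2-N8 drops to a single bond. N1 now has three neighbours: C3, N4 and the aryl carbon. The energies are electronic, in the gas phase; one set of geometries, optimised at B3LYP-D3(BJ)/def2-SVP, serves both levels; reaction energies are differences between the reactant and the product, each at its lowest located minimum. For this step the calculation gives a reaction energy of -14.6 kcal/mol at M06-2X/def2-TZVP and of -17.5 kcal/mol at ωB97M-V/def2-TZVP; that is a shift of -2.9 kcal/mol. Over 401 counted steps of this class, shifts run from -2.9 kcal/mol to -2.2 kcal/mol in eight cases of ten, with a median of -2.4 kcal/mol; among those counted, this step lies at the lower end of that span. As to a further step of the class, its reaction energy at M06-2X/def2-TZVP less 2.4 kcal/mol stands for the one at ωB97M-V/def2-TZVP; 0.5 kcal/mol is the margin (how far that span reaches from its median); what the margin covers is the shift's spread among the counted steps, not the error of either level. For this step the rule yields -14.6 kcal/mol less 2.4 kcal/mol, that is -17.0 kcal/mol, against -17.5 kcal/mol at ωB97M-V/def2-TZVP, a gap of 0.5 kcal/mol, inside the margin.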